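How do I read this step from its structures, and how high is its barrier?

Start with the drawing and read what sits on each labelled atom: `C[CH:8]=[C:3]=O.C1COC(C[CH:2]=[O:5])O1>>C[C@@H:8]1[C:3](=O)[O:5][C@H:2]1CC1OCCO1`. The left partner is a ketene. C8 carries a methyl group and one hydrogen, and it is double-bonded to C3. C3 has two neighbours, C8 and an unlabelled oxygen atom, with a double bond to each. The right partner is an aldehyde. C2 carries one hydrogen and a methylene group, and it is double-bonded to O5. That methylene group links the aldehyde carbon to a ring. The ring has five atoms, three carbons and two oxygens, and the methylene group is attached at the carbon between the two oxygens. Nothing in this ring bears a label, and none of its bonds changes.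

Now look at the right-hand side of the drawing and pair the atoms. Two bonds form: C8-C2 and C3-O5. C8-C3 drops to a single bond, and C2-O5 drops to a single bond. The unlabelled oxygen stays double-bonded to C3, so C3 ends as the carbonyl carbon of a lactone. Walk round the new ring of the product and you count four atoms, three carbons and one oxygen: this is a beta-lactone. The methyl group stays on C8, and the side chain with the five-membered ring stays on C2. Each of these two carbons keeps one hydrogen and is a stereocentre in the product as drawn. No atom is lost, so the product holds every atom of both partners.

That settles which bonds change. How high is the pass between the two partners and the lactone?

Energies are electronic, at B3LYP-D3(BJ)/def2-SVP; the barrier is counted from the complex of the two partners; each number in a solvent rests on single points at the gas-phase geometries and is set against the gas phase; 0.5 kcal/mol or less counts as about the same. The step from the ketene and the aldehyde to the lactone has a barrier of 23.1 kcal/mol in the gas phase. Acetonitrile lowers the barrier by 0.8 kcal/mol in the conductor-like model and lowers it by 1.3 kcal/mol in SMD. Toluene lowers the barrier by 0.4 kcal/mol in the conductor-like model and lowers it by 0.7 kcal/mol in SMD: the first counts as about the same as in the gas phase. Between the two solvents in the conductor-like model the barrier differs by 0.4 kcal/mol, which counts as about the same. The charges are IAO charges. The labelled atoms are C8 and C3 of the ketene and C2 and O5 of the aldehyde: C8-C2 and C3-O5 are the new bonds, and C8-C3 and C2-O5 each drop to a single bond. The labelled atoms bear about as much charge, whatever its sign, at the transition state as at the reactant end of the path. In every 100 steps computed alike whose labelled atoms bear about as much charge, signs aside, at the transition state, acetonitrile in the conductor-like model lowers the barrier in 48, raises it in 17 and leaves it about the same in 35: this step belongs to the 48 with the lower barrier; in SMD acetonitrile lowers this step's barrier.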